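What actually sits at the reacting atoms? The step as drawn is `[cH:3]1c2c(cccc2)cc[c:8]1OC(=O)CCCOc1ccc(CC)cc1.[CH3:4]>>c1cc2[C@@H:3]([CH3:4])[C:8](OC(=O)CCCOc3ccc(cc3)CC)C=Cc2cc1`. C3 is a ring carbon with one hydrogen, and its ring neighbour C8 carries the ester oxygen. The chain of the ester ends in an ethylphenoxy group.

As drawn, the step is an attack of a small carbon radical on a carbon of a six-membered aromatic ring.

What has to change? One bond forms, C3-C4, and C3 keeps its hydrogen. C8-C3 becomes single, and the product has its unpaired electron drawn on C8.

What could one expect of the barrier before any calculation? The forecaster reasoned that the long chain should have little electronic influence. The forecaster argued that naphthalene should lose much less than benzene because one ring would stay intact. It reasoned that attack at C3 would give a well-delocalised radical. The forecaster judged that the methyl radical should be nearly neutral in polarity and that the small effects of the acyloxy group should roughly cancel. The forecaster assumed a clearly exothermic step, and it concluded that the transition state should be early with a long forming bond. It expected C3-C4 to lie slightly on the long side of the usual value for carbon radical additions.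

Those are only arguments, so what do the geometries say? For the ring bond the calculation finds C8-C3 measuring 1.36 Å at the start of the path, a C8-C3 distance of 1.38 Å at the saddle point and a C8-C3 distance of 1.50 Å at the product end. The forming bond comes with a C3-C4 length of 2.24 Å at the transition state and a C3-C4 distance of 1.54 Å at the path's product end. The blind forecast of 2.32 Å for C3-C4 at the saddle was 0.08 Å too long.

How large is the barrier, then? Gas-phase electronic energy is meant, counted from the isolated molecules. The source of both energies and geometries is OrbMol v2 (a neural network potential). The climb comes out as a barrier that comes to 5.5 kcal/mol. The blind forecast of 6.0 kcal/mol for the barrier proved 0.5 kcal/mol too high. The path started from one starting conformer.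

Where does the step finish? The calculation closes it with a reaction energy that comes to -28.6 kcal/mol between the isolated, relaxed molecules of both sides. The potential stands in for ωB97M-V/def2-TZVPD. The energy of the separated reactants was raised by four tenths of a kcal/mol, to match DFT on steps of this kind.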